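`O=[S@:4]1[CH2:1][CH:9]=[CH:2][C@@H:6](C2CC2)[O:3]1`

In the reactant, C6 bears a cyclopropyl group and a hydrogen and is bonded to the ring oxygen O3, while S4 bears an exocyclic oxygen and is bonded to O3 and to the methylene carbon C1. The reaction as drawn is `O=[S@:4]1[CH2:1][CH:9]=[CH:2][C@@H:6](C2CC2)[O:3]1>>O=[S:4]=[O:3].C1CC1/[CH:6]=[CH:2]\[CH:9]=[CH2:1]`. As drawn, from left to right, this step is a retro-hetero-Diels-Alder loss of sulfur dioxide from a sultine to a diene. The sultine `O=[S@:4]1[CH2:1][CH:9]=[CH:2][C@@H:6](C2CC2)[O:3]1` is a six-membered ring of S4, O3, C6, C2, C9 and C1, with a double bond between C9 and C2; S4 and C6 are its two stereocentres as drawn. Two molecules stand on the product side: sulfur dioxide `O=[S:4]=[O:3]`, in which S4 carries O3 and the exocyclic oxygen, and the open-chain diene `[CH2:1]=[CH:9]/[CH:2]=[CH:6]\C1CC1`, a chain of C1, C9, C2 and C6 with the cyclopropyl group on C6 and a methylene end at C1. Two bonds break: C1-S4 and C6-O3. C1-C9 rises to a double bond, and C2-C6 rises to a double bond. C9-C2 drops to a single bond. O3-S4 rises to a double bond. At the new C2-C6 double bond, the cyclopropyl group and C9 are drawn on the same side. By reaction energy is meant the difference between the separate, relaxed molecules of the two sides; both levels are run on one set of geometries, from B3LYP-D3(BJ)/def2-SVP; all energies are electronic energies in the gas phase. The reaction energy of this step is 14.7 kcal/mol at B3LYP-D3(BJ)/def2-SVP, 9.8 kcal/mol at ωB97M-V/def2-TZVP; the shift is -4.9 kcal/mol. Within the class, over 326 counted steps, the same change of level shifts the reaction energy by -5.8 kcal/mol in the median, by -6.9 kcal/mol to -4.1 kcal/mol in eight of ten; among those counted, this step lies inside that span. On a further step of the class, its reaction energy at B3LYP-D3(BJ)/def2-SVP less 5.8 kcal/mol stands for the one at ωB97M-V/def2-TZVP, with a margin of 1.7 kcal/mol, that span's farthest reach from its median; what the margin covers is the shift's spread among the counted steps, not the error of either level. On this step: 14.7 kcal/mol less 5.8 kcal/mol gives 8.9 kcal/mol, where ωB97M-V/def2-TZVP gives 9.8 kcal/mol; the difference, 0.9 kcal/mol, is inside the margin.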